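`CC[C:7](=[O:4])/[C:9](C(=O)OC)=[C:5](/C)[O:8][C:6](C)=O>>CC/[C:7]([O:4][C:6](C)=O)=[C:9](\C(=O)OC)[C:5](C)=[O:8]`

`CC[C:7](=[O:4])/[C:9](c1ccoc1)=[C:5](/C)[O:8][C:6](C)=O>>CC/[C:7]([O:4][C:6](C)=O)=[C:9](\c1ccoc1)[C:5](C)=[O:8]`

Taken from left to right as drawn, the one reaction is a 1,5-shift of an acyl group between the two oxygens of an enol ester of a 1,3-dicarbonyl compound and so is the other.

Both reactions share one framework on either side of the arrow: an ethyl group on C7, a methyl group on C5, a methyl group on the acyl carbon C6, and a chain of five atoms running O4, C7, C9, C5, O8. On the left-hand side, the methoxycarbonyl member and the 3-furyl member are each an enol ester with the acetyl group on O8 and a ketone at C7. On the right-hand side, each is an enol ester with the acetyl group on O4 and a ketone at C5. For both members, the new bond on the right-hand side is O4-C6, and O8-C6 is lost. In the same step, C7-C9 rises to a double bond and C5-O8 rises to a double bond, while O4-C7 drops to a single bond and C9-C5 drops to a single bond. The one group that is changed stands on C9: a methoxycarbonyl group in the methoxycarbonyl member, a 3-furyl ring in the 3-furyl member. On each side of the arrow, this group sits directly on an atom whose bonds change, with C5 and C7 next to that atom. O4, O8 and C6 lie further off.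

Neither the level nor the medium changes: each number is a reaction energy at B3LYP-D3(BJ)/def2-SVP in the gas phase; right-hand side less left-hand side, taken between the reactant and the product, each at its lowest located minimum: that is either member's reaction energy; the same structures, optimised at B3LYP-D3(BJ)/def2-SVP, are used for both kinds of energy, and the harmonic frequencies come from that level; lower means more negative or less positive, and a lower member is named only where the two differ by more than 1.0 kcal/mol; the conditions behind a free energy are an ideal gas at 1 atm for each molecule, and 298.15 K.

Taken in electronic energy, the reaction energy is 0.8 kcal/mol in the methoxycarbonyl member's case and 0.1 kcal/mol in the 3-furyl member's, 0.7 kcal/mol from each other: no lower member is named.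

The methoxycarbonyl member's reaction energy in free energy amounts to 2.7 kcal/mol, the 3-furyl member's to 0.5 kcal/mol: the 3-furyl member is lower in reaction energy by 2.2 kcal/mol.

The difference, the 3-furyl member's reaction energy less the methoxycarbonyl member's, is what a formal exchange would cost or give: the 3-furyl member's reaction forwards together with the methoxycarbonyl member's backwards.

The step from electronic energy to free energy changes the reaction energy of the methoxycarbonyl member by +1.9 kcal/mol and that of the 3-furyl member by +0.4 kcal/mol; with its sign, the difference is -0.7 kcal/mol before and -2.2 kcal/mol after the change, 1.5 kcal/mol apart.

From 224 reactions of this class 294 pairs were formed and counted: this change of the kind of energy shifts a reaction energy by 0.4 kcal/mol and the difference within a pair by 0.4 kcal/mol, median sizes; in eight pairs out of ten the difference changes by at most 0.8 kcal/mol; 76 pairs can be ranked in electronic energy, and in free energy the ranking is unchanged in 54, reversed in none and lost, as too close, in 22; this pair was itself counted.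

Looking ahead to the next pair of this class, carry the difference in electronic energy over unchanged; eight times out of ten the difference in free energy lies within 0.8 kcal/mol of that; of the 76 ranked pairs the ranking survives in 54; for a single reaction energy the median shift, 0.4 kcal/mol, is not above the 0.4 kcal/mol by which a difference changes; the 0.8 kcal/mol reflects how the differences scatter, not how accurate the harmonic treatment is.

Held against that rule, this pair's difference changes by 1.5 kcal/mol, outside the rule's 0.8 kcal/mol; no ranking can be given in electronic energy; in free energy the 3-furyl member is the lower.

How often such an estimate holds was counted on some computed cases of the class; for further cases it may hold less often.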